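In `CO[CH:4]=[C:1]=O.C1C[CH:8]=[CH:2]O1>>CO[C@@H:4]1[C:1](=O)[C@@H:2]2OCC[C@H:8]12`, a methoxy group and one hydrogen sit on C4, which is joined by a double bond to C1, and C1 in turn carries a double bond to its oxygen. In the partner, C2 and C8 are the two carbons of the double bond of a five-membered ring: C2 bears the ring oxygen and one hydrogen, C8 a ring methylene and one hydrogen. As drawn, from left to right, this step is a [2+2] cycloaddition of a ketene with an alkene to a cyclobutanone. Two bonds form, C4-C8 and C1-C2. C4-C1 drops to a single bond, and C2-C8 drops to a single bond. The new four-membered ring runs through C4, C1, C2 and C8, and it shares the C2-C8 edge with the five-membered ring. C1 is now the carbonyl carbon of that new ring, and C4, C2 and C8 are each drawn with a defined configuration.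

Geometries from B3LYP-D3(BJ)/def2-SVP; on them electronic energies in the gas phase, barriers from the separated molecules. The barrier of this step: 15.6 kcal/mol at B3LYP/def2-SVP; 9.8 kcal/mol at B3LYP-D3(BJ)/def2-SVP; the move, -5.8 kcal/mol. The moves of 80 steps computed alike in its class have the median -6.1 kcal/mol; eight of ten of those steps lie between -7.0 kcal/mol and -5.1 kcal/mol: this step lies inside that span. What carries over to a next step computed alike is the barrier at B3LYP/def2-SVP plus the class's median, with an allowance of 1.0 kcal/mol, as an estimate of the barrier at B3LYP-D3(BJ)/def2-SVP: in the class itself that held for eight of ten or more of the steps. With nothing added this step's barriers at B3LYP/def2-SVP and at B3LYP-D3(BJ)/def2-SVP lie 5.8 kcal/mol apart; adding the median gives 9.5 kcal/mol and leaves 0.3 kcal/mol: within the allowance. This step is one of the 80 steps counted.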